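In `COC(=O)[c:8]1nc[cH:6][n:3][n:4]1.COC[C:1]#[CH:5]>>COC[c:1]1[c:8](C(=O)OC)nc[cH:6][cH:5]1.[N:3]#[N:4]`, the bonds to be made are C8-C1 and C6-C5, and the bonds to be broken are C8-N4 and N3-C6. As drawn, from left to right, this step is a Diels-Alder reaction of a triazine or pyridazine with an alkyne in which dinitrogen leaves in the same kinetic step. From the saddle point the path followed at this level leads down to the aromatic ring and dinitrogen and passes the bicyclic adduct's geometry without stopping at a minimum. The left side holds two molecules. One is a methyl ester of a triazine: a six-membered ring of three nitrogen atoms and three carbon atoms, with the ester group on one ring carbon. The other is a terminal alkyne, methyl propargyl ether, whose chain carries a methoxy group on a methylene carbon. In the triazine, C8 bears the ester group and is bonded to N4 and to an unlabelled ring nitrogen; C6 bears a hydrogen and is bonded to N3 and to an unlabelled ring carbon; N3 and N4 are bonded to each other. In the alkyne, C1 bears the methoxymethyl group, C5 bears a hydrogen, and a triple bond joins the two. The right side also holds two molecules. One is a methyl ester of a pyridine, a six-membered ring of one nitrogen atom and five carbon atoms, with a methoxymethyl group on the ring carbon next to the one bearing the ester group. The other is dinitrogen. The new bond C8-C1 joins the carbon bearing the ester group to the carbon bearing the methoxymethyl group, and the new bond C6-C5 joins two carbons that each bear a hydrogen. C8-N4 and N3-C6 are lost, and N3 and N4 stand outside the ring as dinitrogen, with a triple bond between them. In the pyridine ring, C1 and C5 are neighbours, and their triple bond has become an aromatic ring bond. One set of geometries, optimised at B3LYP-D3(BJ)/def2-SVP, serves both levels; by reaction energy is meant the difference between the separate, relaxed molecules of the two sides; the energies are electronic, in the gas phase. From M06-2X/def2-TZVP to ωB97M-V/def2-TZVP this step's reaction energy goes from -106.3 kcal/mol to -107.1 kcal/mol; that is a shift of -0.8 kcal/mol. For this class (156 counted steps), the same change of level shifts the reaction energy by -1.3 kcal/mol in the median, by -2.0 kcal/mol to -0.8 kcal/mol in eight of ten; among those counted, this step lies at the upper end of that span. For a further step in this class, the reaction energy at ωB97M-V/def2-TZVP is estimated as the one at M06-2X/def2-TZVP less 1.3 kcal/mol, with a margin of 0.7 kcal/mol (how far the span above reaches from its median); it is the shift's spread that the margin measures: how near either level comes to the true value is another matter. This step by the rule: -106.3 kcal/mol less 1.3 kcal/mol comes to -107.6 kcal/mol; the value computed at ωB97M-V/def2-TZVP is -107.1 kcal/mol, 0.5 kcal/mol away, inside the margin.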